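A: What the forecaster could see: the structures, the bonds that change, the level and the medium. What it could not see: any number of the calculation, neither an energy nor a length.

B: Then start where it started. What stands on the page?

A: Drawn with labels, the step runs `C[C:8]1=[C:2](c2cccc(F)c2)[CH2:3][C:5](=[O:6])[CH2:1]1>>C[C:8]([C:2](c1cccc(F)c1)=[CH2:3])=[CH2:1].[C-:5]#[O+:6]`.

B: Read me the left side.

A: The reactant is a five-membered cyclic ketone. In it, C5 carries the carbonyl oxygen O6 and is joined to the methylene carbons C1 and C3. C2 and C8 share the ring's double bond. C2 bears the fluorophenyl group and C8 the methyl group.

B: And the right side?

A: A diene with two methylene ends, and carbon monoxide. So C3-C5 and C1-C5 break, C3-C2 and C8-C1 rise to double bonds, C2-C8 drops to a single bond, and C5-O6 ends as the triple bond of carbon monoxide. As drawn, from left to right, this step is a cheletropic loss of carbon monoxide from a cyclic ketone to a diene.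

B: From those structures alone, what did the forecaster make of the cost?

A: The forecaster reasoned that two carbon-carbon single bonds would have to be largely broken before the conjugation of the diene and the triple bond of carbon monoxide were gained. It also thought that the methyl and fluorophenyl groups should trim the barrier somewhat by stabilizing the emerging diene.

B: Did it tell the two breaking bonds apart?

A: It did. C3 stands next to the aryl-bearing C2. The forecaster mistakenly reasoned that cleavage at C3 would be better compensated by delocalization into the aryl ring; that cleavage leaves the aryl group on the middle carbon of an allyl unit, and it is cleavage at C1 that allows such delocalization. It expected C3-C5 to be slightly longer than C1-C5 at the transition state. Both bonds should be stretched well past a normal single bond.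

B: And the place of the transition state on the path?

A: The forecaster expected it in the middle of the path, neither clearly early nor clearly late.

B: Now the calculation. What sort of saddle point does it locate?

A: The structure has a single imaginary frequency of 508i cm-1, and the path runs in one stage.

B: How high does it stand?

A: One convention for all that comes: energies are given in electronic energy at ωB97M-V/def2-TZVP//B3LYP-D3(BJ)/def2-SVP in the gas phase, unless something else is named, and a barrier is counted from the reactant at its lowest located minimum. The calculation gives a 57.6 kcal/mol barrier in electronic energy above the reactant at its lowest located minimum at ωB97M-V/def2-TZVP//B3LYP-D3(BJ)/def2-SVP in the gas phase. The blind forecast of 46.0 kcal/mol for the barrier in electronic energy above the reactant at its lowest located minimum at ωB97M-V/def2-TZVP//B3LYP-D3(BJ)/def2-SVP in the gas phase lies 11.6 kcal/mol under the calculated value.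

B: And the overall step?

A: For the two sides the calculation has a 26.7 kcal/mol reaction energy in electronic energy between the separate, relaxed molecules of the two sides at ωB97M-V/def2-TZVP//B3LYP-D3(BJ)/def2-SVP in the gas phase.

B: Go to the ring bonds. What are the starting values?

A: Take the two bonds to C5: C3-C5 at 1.53 Å at the reactant end of the path and C1-C5 at 1.53 Å. Next comes C3-C5 at 2.08 Å at the transition state. The forecast of 2.22 Å for C3-C5 is 0.14 Å longer than the calculated value and counts as a hit.

B: The other one?

A: The optimised structure has C1-C5 at 2.16 Å. The forecast of 2.12 Å for C1-C5 is 0.04 Å shorter than the calculated value and counts as a hit. C3-C5 at the transition state, 2.08 Å, is shorter than C1-C5, 2.16 Å. The forecast that C3-C5 would be the longer of the two does not hold.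

B: Lengths are one measure. What do the electrons say?

A: For these figures, bond orders are Wiberg bond orders in the IAO basis and charges are IAO charges, at B3LYP-D3(BJ)/def2-SVP. The two bonds to C5 show C3-C5 with a bond order of 0.43 at the transition state and C1-C5 with a bond order of 0.39. The carbons of the diene show C3-C2 with a bond order of 1.38, C8-C1 with a bond order of 1.43 and C2-C8 with a bond order of 1.34. The departing carbonyl shows C5-O6 with a bond order of 2.24.

B: What happens to the charge on the carbon that leaves?

A: The calculation has C5 with a charge of 0.39 e at the reactant end of the path, and then C5 with a charge of 0.20 e at the transition state.

B: And the motion across the saddle point?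

A: Of the stretching of the two breaking bonds in the imaginary mode, C3-C5 makes up 56%, and of the stretching of the two breaking bonds in the imaginary mode, C1-C5 makes up 44%.

B: How far has each bond come?

A: C3-C5 stands at 56% of its change in bond order at the transition state, and C1-C5 stands at 60% of its change in bond order. C1-C5 and C3-C5 are about equally far along at the transition state. On average the two breaking bonds stand at 58% of their change in bond order at the transition state, with a synchronicity of 0.96 at the transition state.

B: Where on the path does that leave the saddle point?

A: The blind forecast that the transition state would be central holds: the saddle point is central.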